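In `C/[CH:4]=[N+:1](/C)[O-:7].COC(=O)C[C:9]#[CH:3]>>COC(=O)C[C:9]1=[CH:3][C@H:4](C)[N:1](C)[O:7]1` two bonds form, C4-C3 and O7-C9, and no bond breaks; C4-N1 drops to a single bond and C3-C9 drops to a double bond. The first molecule carries its reacting atoms in a chain of three: C4 is double-bonded to a positively charged N1, and N1 is single-bonded to a negatively charged O7. A methyl group and one hydrogen stand on C4, and a second methyl group stands on N1. The second molecule is a methyl ester with a carbon-carbon triple bond between C9 and C3. One methylene group links the carbonyl carbon of the ester group to C9, which makes C9 the substituted end of the triple bond; C3, the other end, bears one hydrogen. What is new in the product is a ring of five atoms, in which N1 and O7 stand side by side, and the molecule carries no formal charges. C4 is now a stereocentre, and O7 now links N1 to C9.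

A card (a summary in numbers, counted over reactions of one class) of this reaction's class rests on 55 reactions that we have computed ourselves; each is, as drawn, a 1,3-dipolar cycloaddition of a nitrone to an alkyne; these reactions all pair a nitrone with a terminal alkyne; for each the path counted is the one that bonds the substituted carbon of the alkyne to the oxygen end of the dipole. Electronic energies throughout, at ωB97M-V/def2-TZVP//B3LYP-D3(BJ)/def2-SVP in the gas phase; barriers are measured from the separated molecules. On the card the middle eight tenths of the barriers run from 8.0 kcal/mol to 12.7 kcal/mol, around a median of 10.6 kcal/mol. The card checks itself: one member is left out and estimated by the median of the rest, and so each in turn; the mean miss is 1.5 kcal/mol, and for 67% of the members the estimate comes within two kcal/mol. The other members' median gives this reaction 10.5 kcal/mol. The calculation on this reaction itself puts the barrier at 11.1 kcal/mol. The range of eight in ten of the card's barriers has this one inside it. The estimate missed by 0.6 kcal/mol, too low; that is smaller than the card's mean error of 1.5 kcal/mol. At the saddle point, C4-C3 measures 2.13 Å to 2.20 Å in eight of ten of the card's reactions, 2.16 Å by the card's estimate and 2.16 Å in the calculation; O7-C9 measures 2.07 Å to 2.24 Å in eight of ten of the card's reactions, 2.16 Å by the card's estimate and 2.15 Å in the calculation.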